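A: On seeing `[CH2:1]=[CH:2][CH2:7][O:5][c:6]1[cH:9][cH:13][cH:8][cH:11][c:3]1OC(F)(F)F` and `[CH2:7]=[CH:2][CH2:1][C@@:3]1(OC(F)(F)F)[CH:11]=[CH:8][CH:13]=[CH:9][C:6]1=[O:5]`, the forecaster pictured the allyl chain moving from the ether oxygen to the neighbouring ring carbon through a cycle of six atoms. Those atoms are O5, C7, C2, C1, C3 and C6.

B: What do the drawn structures fix before any guessing?

A: O5-C7 breaks and C3-C1 forms. C3 carries the trifluoromethoxy group on both sides of the arrow, and in the product it has four substituents and no hydrogen. C6 ends up as a carbonyl carbon, C1-C2 drops to a single bond and C2-C7 rises to a double bond.

B: How did the forecaster come to its barrier?

A: The forecaster reasoned that a ring carbon already bearing a substituent would be a poor place for a new bond. It reasoned that the dienone could not simply go back to a phenol, so the step should cost energy and the barrier should be pushed up. The forecaster thought the trifluoromethoxy group would pull electron density from C3, and that this would push the barrier up again.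

B: And the geometry?

A: The forecaster expected the carbon-oxygen bond to be stretched yet still partly intact. It expected the new carbon-carbon bond to be the longer of the two, and that the substituent at C3 would lengthen it further. To the forecaster the place of the saddle point was a matter of neither side prevailing, so it guessed a point in the middle.

B: Then the saddle point itself. What kind of stationary point is it?

A: The optimised structure is a chair with a single imaginary frequency of 350i cm-1. The path runs in one stage.

B: Start with the new bond.

A: The product end has C3-C1 measuring 1.56 Å at the product end of the path, and the chair has C3-C1 measuring 2.20 Å at the transition state. On that distance, the forecast of 2.25 Å for C3-C1 came out 0.05 Å too long, which counts as a hit.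

B: Now the bond to oxygen.

A: The ether begins with O5-C7 measuring 1.43 Å at the reactant end of the path, and the saddle point has O5-C7 measuring 2.19 Å at the transition state. The forecast of 1.95 Å for O5-C7 came out 0.24 Å too short.

B: Lengths of unlike bonds are awkward to set side by side. What do the bond orders say?

A: A word on definitions: charges are IAO charges and bond orders are Wiberg bond orders in the IAO basis, at B3LYP-D3(BJ)/def2-SVP. The calculation finds C3-C1 with a bond order of 0.36 at the transition state and O5-C7 with a bond order of 0.25. Counted as progress, C3-C1 has covered 39% of the way to its product bond order, while O5-C7 has covered 73% of the way to its product bond order.

B: Which gives what sequence?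

A: At the transition state, C3-C1 is less advanced than O5-C7.

B: And the ring and the carbonyl?

A: In the computed structure one finds C6-O5 with a bond order of 1.49 at the transition state and C3-C6 with a bond order of 1.12.

B: Where does the saddle point sit between the two ends?

A: The two forming and breaking bonds have made 56% of their change in bond order on average. As to its place on the path, the blind forecast that the transition state would be central holds: the transition state is central.

B: That leaves the energies. What is the convention?

A: For all of them, barriers are counted from the minimum at the reactant end of the path; unless something else is named they are given in electronic energy with zero-point energy, in the gas phase, at ωB97M-V/def2-TZVP//B3LYP-D3(BJ)/def2-SVP. The two minima are separated by a reaction energy of 9.1 kcal/mol in electronic energy with zero-point energy between the minima at the two ends of the path at ωB97M-V/def2-TZVP//B3LYP-D3(BJ)/def2-SVP in the gas phase.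

B: Does a continuum of acetonitrile touch the climb?

A: In the calculation, going from the gas phase to a conductor-like polarizable continuum model of acetonitrile at B3LYP-D3(BJ)/def2-SVP, in electronic energy, lowers the barrier, counted from the reactant at its lowest located minimum, by 1.5 kcal/mol.

B: And the climb itself?

A: The chair stands at a 37.4 kcal/mol barrier in electronic energy with zero-point energy above the minimum at the reactant end of the path at ωB97M-V/def2-TZVP//B3LYP-D3(BJ)/def2-SVP in the gas phase. Against this number, the blind forecast of 33.0 kcal/mol for the barrier in electronic energy with zero-point energy above the minimum at the reactant end of the path at ωB97M-V/def2-TZVP//B3LYP-D3(BJ)/def2-SVP in the gas phase came out 4.4 kcal/mol too low.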